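The reacting atoms of `CC[C:9](=[O:7])[C@:5]([CH3:3])([O-:6])[O:1]C>>CC[C@@:9]([O-:7])([C:5](=[O:6])[O:1]C)[CH3:3]` lie on two neighbouring carbons. C5 carries the methyl carbon C3, the negatively charged oxygen O6 and the methoxy oxygen O1. Its neighbour C9 is a ketone carbon with the doubly bonded oxygen O7 and an ethyl group. As drawn, from left to right, this step is a 1,2-shift of a carbon group in the alkoxide adduct of an aliphatic 1,2-diketone, the migration step of the benzilic ester rearrangement. As drawn, C3-C9 forms and C5-C3 breaks, so the methyl group passes from C5 to C9. O6-C5 rises to a double bond, C9-O7 drops to a single bond, and the formal negative charge stands on O7 in the product. In the product, C5 is the carbon of a methyl ester, and C9 carries the ethyl group, C3, O7 and C5.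

Three questions are open. How high is the barrier of this one saddle point? How far does that number move when the level of theory changes and the geometries stay? Where does the step end, measured against its start? The barrier of one saddle point can be quoted as several numbers, each correct in its own setting. The setting, unless another is named: electronic energy, ωB97M-V/def2-TZVP//B3LYP-D3(BJ)/ma-def2-SVP (with p functions on hydrogen), a conductor-like polarizable continuum model of water, with a barrier measured from the reactant at its lowest located minimum; the geometries were optimised in that medium too. This step meets a barrier of 24.6 kcal/mol above the reactant at its lowest located minimum, in electronic energy at ωB97M-V/def2-TZVP//B3LYP-D3(BJ)/ma-def2-SVP (with p functions on hydrogen) in a conductor-like polarizable continuum model of water. What does the same saddle point give at other levels of theory? With the saddle point and the minima on both sides kept as optimised at B3LYP-D3(BJ)/ma-def2-SVP (with p functions on hydrogen), the barrier in electronic energy above the reactant at its lowest located minimum in a conductor-like polarizable continuum model of water comes to 22.5 kcal/mol at B3LYP-D3(BJ)/ma-def2-SVP (with p functions on hydrogen), 21.0 kcal/mol at B3LYP-D3(BJ)/def2-TZVP, 23.6 kcal/mol at M06-2X/def2-TZVP, 21.7 kcal/mol at PBE0-D3(BJ)/def2-TZVP and 24.6 kcal/mol at ωB97M-V/def2-TZVP. The end of the path comes next. The step shows a reaction energy that comes to -7.3 kcal/mol between the minima at the two ends of the path, in electronic energy at ωB97M-V/def2-TZVP//B3LYP-D3(BJ)/ma-def2-SVP (with p functions on hydrogen) in a conductor-like polarizable continuum model of water. The path has a reaction energy that comes to -6.2 kcal/mol between the minima at the two ends of the path, in electronic energy at B3LYP-D3(BJ)/ma-def2-SVP (with p functions on hydrogen) in a conductor-like polarizable continuum model of water.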